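Start with what sits at the reacting atoms, reading from this reaction as drawn: `C[C:6]#[N+:3][S-:4].C/[CH:7]=[N:9]/c1ccccc1>>C[C:6]1=[N:3][S:4][C@@H:7](C)[N:9]1c1ccccc1`. As drawn, from left to right, this step is a 1,3-dipolar cycloaddition of a nitrile sulfide to an imine.

What do you see on the left? In the nitrile sulfide, C6 carries a methyl group and is joined by a triple bond to N3; N3 bears a formal positive charge and is bonded to S4, which bears a formal negative charge. In the imine, C7 carries a methyl group and one hydrogen, and a double bond joins it to N9, which carries a phenyl group. Which new bonds does the right side hold? C6-N9 forms, joining the nitrile carbon to the imine nitrogen, and S4-C7 forms, joining the sulfur to the imine carbon. Does any pair of bonded atoms part? None does. N9-C7 drops to a single bond, and C6-N3, drawn triple on the left, is drawn double on the right. The product is a five-membered ring of two carbons, two nitrogens and one sulfur, and you find no formal charge in it. N9 now has three carbon neighbours: C6, C7 and the phenyl ring. C7 now has four different neighbours, its hydrogen, its methyl group, S4 and N9, and the product is drawn with one configuration at that centre.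

A reaction energy is the difference between the separate, relaxed molecules of the two sides; both levels are run on one set of geometries, from B3LYP-D3(BJ)/def2-SVP; the energies are electronic, in the gas phase. For this step the calculation gives a reaction energy of -39.4 kcal/mol at B3LYP-D3(BJ)/def2-SVP and of -44.9 kcal/mol at ωB97M-V/def2-TZVP; the shift is -5.5 kcal/mol. Over 69 counted steps of this class, the median shift is -5.4 kcal/mol and eight of ten fall between -6.8 kcal/mol and -4.4 kcal/mol; this step is among those counted and lies inside that span. On a further step of the class, the reaction energy at ωB97M-V/def2-TZVP is estimated as the one at B3LYP-D3(BJ)/def2-SVP less 5.4 kcal/mol, with a margin of 1.4 kcal/mol, as far as that span reaches from the median; such a margin covers the move from one level to the other and says nothing of the error left at the second. Applied to this step, the rule turns -39.4 kcal/mol into -44.8 kcal/mol (less 5.4 kcal/mol); at ωB97M-V/def2-TZVP the calculation gives -44.9 kcal/mol, a gap of 0.1 kcal/mol, inside the margin.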